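I start at the reactant end of the path, with two separate molecules and no new bond between them. The step as drawn is `C/[N+:4]([CH2-:2])=[CH:3]\c1ccccc1.Br[C:6]#[CH:7]>>C[N:4]1[CH2:2][C:6](Br)=[CH:7][C@@H:3]1c1ccccc1`. As drawn, from left to right, this step is a 1,3-dipolar cycloaddition of an azomethine ylide to an alkyne.

I take the left partner. N4 carries a methyl group and a formal plus charge. It is double-bonded to C3, and C3 bears the phenyl ring. N4 is also singly bonded to C2, a methylene end with a formal minus charge. Now the right partner. C6 bears the bromine, C7 bears a hydrogen, and a triple bond joins the two.

I read the product side next. C2 is bonded to C6, and C3 is bonded to C7. Those are the two bonds that form. The ring as drawn has five atoms: N4, C2, C6, C7 and C3. The left partner gives three of them, C2, N4 and C3, and the right partner gives two, C6 and C7. The bromine stays on C6, the phenyl ring stays on C3, and the methyl group stays on N4. C7 keeps its hydrogen. C2 has two hydrogens on both sides of the arrow. C3 carries one hydrogen on both sides, and in the product it is a stereocentre. C3-N4 drops to a single bond. C7-C6 is triple on the left and double on the right.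

Two things are open to me: the place of the transition state and the height of the climb. For everything below, the level is B3LYP-D3(BJ)/def2-SVP in the gas phase and the energies are given in electronic energy, unless something else is named; a barrier is counted from the complex of the two partners. Bond orders are Wiberg bond orders in the IAO basis and charges are IAO charges.

I watch the two forming pairs: C3 with C7, and C2 with C6. Once 1% of the stretch of the path in which the bonds change lies behind, the electronic energy at B3LYP-D3(BJ)/def2-SVP in the gas phase has come to 1.6 kcal/mol above the complex of the two partners; C3-C7 measures 2.79 Å (bond order 0.06), C2-C6 measures 2.81 Å (0.07).

Where does the transition state lie? 18% of the stretch of the path in which the bonds change lies before the transition state.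

How high is the saddle point? For this step I write down a barrier in electronic energy above the complex of the two partners at B3LYP-D3(BJ)/def2-SVP in the gas phase that comes to 2.5 kcal/mol. Next to it I set a barrier in electronic energy above the complex of the two partners at ωB97M-V/def2-TZVP//B3LYP-D3(BJ)/def2-SVP in the gas phase that comes to 3.0 kcal/mol.

How far have C3-C7 and C2-C6 come at the transition state? At the transition state the two forming bonds stand, on average, at 14% of their change in bond order; under 40% counts as early and over 60% as late, so it is early; the per cent of the stretch measures something else, the place on the way. The path has a single stage.

What do C3-C7 and C2-C6 measure close to the end of the stretch? Once 98% of the stretch of the path in which the bonds change lies behind, the electronic energy at B3LYP-D3(BJ)/def2-SVP in the gas phase has come to 63.7 kcal/mol below the complex of the two partners; C3-C7 measures 1.67 Å (bond order 0.91), C2-C6 measures 1.53 Å (0.98). At 98% of that stretch the path is not yet at its end: the energy there lies 19.3 kcal/mol above the minimum at the product end of the path. For the whole step I have a reaction energy in electronic energy between the minima at the two ends of the path at B3LYP-D3(BJ)/def2-SVP in the gas phase that comes to -83.0 kcal/mol.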